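Which of two new bonds carries this ring closure at its transition state, and how high is the climb to reach it? The step is drawn as `COC(=O)[C:6]#[N+:1][N-:8]C.CC[N:7]=[C:2]=[S:5]>>CC/[N:7]=[c:2]1\[n:8](C)[n:1][c:6](C(=O)OC)[s:5]1`.

As drawn, from left to right, this step is a 1,3-dipolar cycloaddition of a nitrile imine to an isothiocyanate.

Partner A is `C[N-:8][N+:1]#[C:6]C(=O)OC`, which bears N1, C6 and N8, and partner B is `CC[N:7]=[C:2]=[S:5]`, which bears C2, S5 and N7.

Partner A presents a chain of three atoms. C6 carries the ester group and is triply bonded to N1, which bears a formal positive charge, while N8 bears a formal negative charge and a methyl group. In partner B, C2 stands between S5 and N7, doubly bonded to each, and N7 carries the ethyl group. Two bonds must form, C6-S5 and N8-C2. In the same step, S5-C2 drops to a single bond and C6-N1 drops to a double bond. The product, `CC/N=c1/sc(C(=O)OC)nn1C`, holds a five-membered ring with two nitrogens and a sulfur in it, and the ethyl-bearing nitrogen stands outside that ring.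

Does S5 reach C6 at the same pace as N8 reaches C2? Charges are IAO charges and bond orders are Wiberg bond orders in the IAO basis, at B3LYP-D3(BJ)/def2-SVP. The optimised saddle point has C6-S5 at 2.24 Å and N8-C2 at 2.70 Å at the transition state. The product has C6-S5 at 1.76 Å at the product end of the path and N8-C2 at 1.42 Å. Turning to the bonding at the saddle point, the bond order of C6-S5 at the transition state, 0.41, is larger than that of N8-C2, 0.10. C6-S5 stands at 38% of its change in bond order at the transition state, and N8-C2 stands at 10% of its change in bond order. Along the path C6-S5 changes before N8-C2. This is an early transition state, and the path has a single stage.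

Which partner gives electrons on the way there? In the calculation, partner B has given up 0.23 e of charge at the transition state. Among the frontier orbitals, the gap from the HOMO of partner B to the LUMO of partner A at B3LYP-D3(BJ)/def2-SVP, 5.3 eV, is smaller than the gap from the HOMO of partner A to the LUMO of partner B at B3LYP-D3(BJ)/def2-SVP, 6.5 eV.

What does it cost to bend each partner into shape? Here the level is ωB97M-V/def2-TZVP//B3LYP-D3(BJ)/def2-SVP in the gas phase, energies are told in free energy (low modes after Grimme, 1 atm) and a barrier is measured from the separated molecules, save where something else is named. For the two partners, the electronic distortion energy of partner A at B3LYP-D3(BJ)/def2-SVP in the gas phase, 18.2 kcal/mol, is larger than that of partner B, 2.8 kcal/mol. The 18.2 kcal/mol of electronic energy to distort partner A, the 2.8 kcal/mol of electronic energy to distort partner B and the electronic interaction energy of -18.5 kcal/mol between them add up to the barrier of 2.5 kcal/mol in electronic energy above the separated molecules at B3LYP-D3(BJ)/def2-SVP in the gas phase.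

How high is the climb in free energy? The calculation arrives at a 21.0 kcal/mol barrier in free energy (low modes after Grimme, 1 atm) above the separated molecules at ωB97M-V/def2-TZVP//B3LYP-D3(BJ)/def2-SVP in the gas phase. Where does the step end? It closes with a reaction energy that comes to -37.2 kcal/mol in free energy (low modes after Grimme, 1 atm) between the separate, relaxed molecules of the two sides at ωB97M-V/def2-TZVP//B3LYP-D3(BJ)/def2-SVP in the gas phase.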